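Two bonds have to be made in `FC(F)(F)/[CH:5]=[CH:4]/[CH:3]=[CH2:1].O=C1C=CC(=O)[CH:8]=[C:6]1Br>>O=C1C=CC(=O)[C@@H:8]2[C@H:5](C(F)(F)F)[CH:4]=[CH:3][CH2:1][C@:6]12Br`: C1-C6 and C5-C8. No bond breaks outright. As drawn, from left to right, this step is a Diels-Alder reaction. I read the partners now. The diene `[CH2:1]=[CH:3]/[CH:4]=[CH:5]/C(F)(F)F` ends in C1, a methylene end, and in C5, which bears the trifluoromethyl group. The dienophile `O=C1C=CC(=O)[C:6](Br)=[CH:8]1` offers C6, which bears the bromine, and C8, and both stand in a ring of six carbons with two carbonyl groups. So the new ring runs through C1, C3, C4, C5, C8 and C6. I track the other bonds. C1-C3 drops to a single bond. C4-C5 drops to a single bond. C6-C8 drops to a single bond. C3-C4 rises to a double bond. The transition state is endo, and the reacting atoms form a ring of six atoms there.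

How high is this saddle point? Which number do I call the barrier? How far does that number move when I change the kind of energy? How far does it move when I change the level? I settle the convention now. What follows is electronic energy at ωB97M-V/def2-TZVP on geometries from B3LYP-D3(BJ)/def2-SVP in the gas phase wherever nothing else is named, with each barrier counted from the separated molecules.

I start with the bare energy. The calculation gives a barrier in electronic energy above the separated molecules at ωB97M-V/def2-TZVP//B3LYP-D3(BJ)/def2-SVP in the gas phase that comes to 17.4 kcal/mol. That is my anchor. Next comes a barrier in electronic energy with zero-point energy above the separated molecules at ωB97M-V/def2-TZVP//B3LYP-D3(BJ)/def2-SVP in the gas phase that comes to 18.9 kcal/mol. I step on and write down a barrier in enthalpy above the separated molecules at ωB97M-V/def2-TZVP//B3LYP-D3(BJ)/def2-SVP in the gas phase that comes to 18.2 kcal/mol. Then I reach a barrier in free energy (harmonic, 1 atm) above the separated molecules at ωB97M-V/def2-TZVP//B3LYP-D3(BJ)/def2-SVP in the gas phase that comes to 33.6 kcal/mol. The low modes are next. In the treatment after Grimme, each vibration's entropy lies between that of a harmonic oscillator and that of a free rotor, the softer vibration lying closer to the rotor, while zero-point energy and enthalpy stay harmonic. With that treatment I write a barrier in free energy (low modes after Grimme, 1 atm) above the separated molecules at ωB97M-V/def2-TZVP//B3LYP-D3(BJ)/def2-SVP in the gas phase that comes to 34.2 kcal/mol. One choice remains, the standard state. I change it and note a barrier in free energy (harmonic, 1 M) above the separated molecules at ωB97M-V/def2-TZVP//B3LYP-D3(BJ)/def2-SVP in the gas phase that comes to 31.7 kcal/mol. The matching entry with the Grimme treatment is a barrier in free energy (low modes after Grimme, 1 M) above the separated molecules at ωB97M-V/def2-TZVP//B3LYP-D3(BJ)/def2-SVP in the gas phase that comes to 32.3 kcal/mol.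

Now I hold the geometries still and swap the level. With the saddle point and the minima on both sides kept as optimised at B3LYP-D3(BJ)/def2-SVP, the barrier in electronic energy above the separated molecules in the gas phase comes to 9.9 kcal/mol at B3LYP-D3(BJ)/def2-SVP, 9.5 kcal/mol at B3LYP-D3(BJ)/6-31G(d), 14.1 kcal/mol at ωB97X-D/def2-SVP, 20.2 kcal/mol at ωB97X-D/def2-TZVP and 17.4 kcal/mol at ωB97M-V/def2-TZVP. I take the shifts one by one. Going from B3LYP-D3(BJ)/def2-SVP to B3LYP-D3(BJ)/6-31G(d)//B3LYP-D3(BJ)/def2-SVP, in electronic energy in the gas phase, moves the barrier, counted from the separated molecules, by 0.4 kcal/mol, which counts as about the same. Next, going from B3LYP-D3(BJ)/def2-SVP to ωB97X-D/def2-SVP//B3LYP-D3(BJ)/def2-SVP, in electronic energy in the gas phase, raises the barrier, counted from the separated molecules, by 4.2 kcal/mol. Then going from B3LYP-D3(BJ)/def2-SVP to ωB97X-D/def2-TZVP//B3LYP-D3(BJ)/def2-SVP, in electronic energy in the gas phase, raises the barrier, counted from the separated molecules, by 10.3 kcal/mol.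

Last comes the medium, and I go through four continuum settings in turn. Going from the gas phase to a conductor-like polarizable continuum model of acetonitrile at B3LYP-D3(BJ)/def2-SVP, in electronic energy, lowers the barrier, counted from the separated molecules, by 1.3 kcal/mol. Next, going from the gas phase to the SMD (solvation model based on density) continuum model of acetonitrile at B3LYP-D3(BJ)/def2-SVP, in electronic energy, moves the barrier, counted from the separated molecules, by 0.7 kcal/mol, which counts as about the same. Then going from the gas phase to a conductor-like polarizable continuum model of toluene at B3LYP-D3(BJ)/def2-SVP, in electronic energy, moves the barrier, counted from the separated molecules, by 0.6 kcal/mol, which counts as about the same. Finally, going from the gas phase to the SMD (solvation model based on density) continuum model of toluene at B3LYP-D3(BJ)/def2-SVP, in electronic energy, moves the barrier, counted from the separated molecules, by 0.8 kcal/mol, which counts as about the same.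

Where does the step lead? I note a reaction energy in electronic energy between the minima at the two ends of the path at B3LYP-D3(BJ)/def2-SVP in the gas phase that comes to -35.7 kcal/mol. The step ends in a reaction energy in electronic energy between the minima at the two ends of the path at ωB97M-V/def2-TZVP//B3LYP-D3(BJ)/def2-SVP in the gas phase that comes to -39.1 kcal/mol.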